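Which bonds have to be made and which broken in `Fc1ccccc1[C:4]#[N+:3][S-:9].CC(C)(C)[C:7]#[CH:5]>>CC(C)(C)[c:7]1[s:9][n:3][c:4](-c2ccccc2F)[cH:5]1`? The step drawn here, read from left to right, is a 1,3-dipolar cycloaddition of a nitrile sulfide to an alkyne.

Two bonds form, C4-C5 and S9-C7, and no bond is broken outright. The nitrile sulfide offers a chain of three atoms, C4, N3 and S9. As drawn, C4 is joined to N3 by a triple bond, N3 carries a formal positive charge and S9 a formal negative charge. S9 has N3 as its one neighbour. Outside the chain, C4 bears a phenyl ring with a fluorine atom in the ortho position, on the ring carbon next to the point of attachment. The two ends of the chain, C4 and S9, are the atoms that take up new bonds, and N3 gains no new neighbour.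

The alkyne is a terminal one. Its triple bond, C5-C7, joins C5, which bears a hydrogen atom, to C7, which bears a tert-butyl group. The molecule has no other functional group.

The labels pair the ends of the two molecules in one way: C4, the end with the aryl group, meets C5, the end with the hydrogen atom, and S9 meets C7, the end with the tert-butyl group.

The product is a neutral five-membered ring closed by those two bonds, with sulfur and nitrogen adjacent. In it, C5 is the one ring atom that bears a hydrogen atom, and C4-N3 and C5-C7, each a triple bond as drawn in its reactant, are ring bonds.

Geometries from B3LYP-D3(BJ)/def2-SVP; on them electronic energies in the gas phase, barriers from the separated molecules. At B3LYP-D3(BJ)/def2-SVP this step's barrier is 6.7 kcal/mol, at B3LYP-D3(BJ)/def2-TZVP 9.5 kcal/mol: a move by +2.8 kcal/mol. Of its class 298 steps are computed alike: for them that move has a median of +2.4 kcal/mol, and eight of ten lie between +1.8 kcal/mol and +3.4 kcal/mol: this step lies inside that span. What to allow for on a next step of this class computed alike: 1.0 kcal/mol around the barrier at B3LYP-D3(BJ)/def2-SVP with the class's median added, as in eight of ten or more of these steps. This step's own sum, 9.1 kcal/mol, misses its barrier at B3LYP-D3(BJ)/def2-TZVP by 0.4 kcal/mol: within the allowance.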